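`COC(=O)[C:8]1=[C:2](C(OC)OC)[N:4](C)[C:1](=[O:9])[C:7]1=[O:5]`

N4-C1 and C1-C7 are the two bonds to break in the reaction as drawn, `COC(=O)[C:8]1=[C:2](C(OC)OC)[N:4](C)[C:1](=[O:9])[C:7]1=[O:5]>>COC(=O)[C:8](/[C:2](C(OC)OC)=[N:4]/C)=[C:7]=[O:5].[C-:1]#[O+:9]`, and no new bond joins atoms that stand apart on the left. As drawn, from left to right, this step is a loss of carbon monoxide from a pyrrole-2,3-dione to an imidoylketene.

The reactant, `COC(=O)[C:8]1=[C:2](C(OC)OC)[N:4](C)[C:1](=[O:9])[C:7]1=[O:5]`, is a ring of five atoms: N4, C1, C7, C8 and C2, in that sequence, with the bond from C2 to N4 closing it. C1 and C7 are neighbouring ring carbonyl carbons, C1 double-bonded to O9 and C7 double-bonded to O5, while C8 and C2 share the one carbon-carbon double bond of the ring. N4 carries a methyl group, C2 a dimethoxymethyl group, and C8 a methyl ester group. The two breaking bonds meet at C1, the ring atom that departs with its oxygen. On the right, C1 and O9 are carbon monoxide, `[C-:1]#[O+:9]`, drawn with a triple bond between them, a formal negative charge on C1 and a formal positive charge on O9. The other product, `C/[N:4]=[C:2](/[C:8](=[C:7]=[O:5])C(=O)OC)C(OC)OC`, is an open chain. In it, N4-C2 rises to a double bond, the imidoyl part of the molecule, and N4 has two neighbours, C2 and its methyl carbon. C8-C2 drops to a single bond. C7-C8 rises to a double bond, and C7, with C8 and O5 as its two neighbours, is the central carbon of the ketene unit.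

Both levels are run on one set of geometries, from B3LYP-D3(BJ)/def2-SVP; all energies are electronic energies in the gas phase; a reaction energy is the difference between the separate, relaxed molecules of the two sides. From B3LYP-D3(BJ)/def2-SVP to B3LYP-D3(BJ)/def2-TZVP this step's reaction energy goes from 43.2 kcal/mol to 34.2 kcal/mol: a shift of -9.0 kcal/mol. For this class (226 counted steps), the median shift is -9.1 kcal/mol, with eight of ten between -9.6 kcal/mol and -8.5 kcal/mol; this step, one of those counted, lies inside that span. As to a further step of the class, the estimate of the reaction energy at B3LYP-D3(BJ)/def2-TZVP is the value at B3LYP-D3(BJ)/def2-SVP less 9.1 kcal/mol; the margin is 0.6 kcal/mol, that span's farthest reach from its median; the margin is on the shift between the two levels alone, not on how accurate either level is. Worked on this step, 43.2 kcal/mol less 9.1 kcal/mol makes 34.1 kcal/mol; the value computed at B3LYP-D3(BJ)/def2-TZVP is 34.2 kcal/mol, 0.1 kcal/mol away, inside the margin.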